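Notes on this step, for later use. The forecaster could see the drawn structures, the bonds that change and the question asked; it could see no number of the calculation.

The step as drawn: `C[N+:3](=[CH2:6])[CH2-:8].CS[C:2]#[C:9]C>>CS[C:2]1=[C:9](C)[CH2:6][N:3](C)[CH2:8]1`. As drawn, from left to right, this step is a 1,3-dipolar cycloaddition of an azomethine ylide to an alkyne. Partner A is `[CH2:6]=[N+:3]([CH2-:8])C`, which bears N3, C6 and C8, and partner B is `C[C:9]#[C:2]SC`, which bears C2 and C9.

Reading the drawing first. In partner A, N3 bears a methyl group and a formal positive charge. C6 is drawn doubly bonded to N3, while C8 is drawn singly bonded to N3 and carries the formal negative charge. In partner B, C2 and C9 are joined by a triple bond, with a methylthio group on C2 and a methyl group on C9. Two bonds form, C6-C9 and C8-C2. The product has a five-membered ring made of N3, C6, C9, C2 and C8. In that ring C6-N3 is a single bond and C9-C2 is a double bond.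

Now the forecast. The forecaster reasoned that an ylide with only a methyl group on nitrogen should be a very reactive dipole. It reasoned that lone-pair donation from sulfur would polarize the triple bond and make C2 the more electrophilic carbon. The forecaster concluded that the nucleophilic ylide end should bond preferentially to C2, so C8-C2 should be the shorter forming bond at the transition state. The methyl group on C9 was thought to lengthen C6-C9 further. The forecaster expected an early transition state because the dipole seemed so reactive and the alkyne only mildly polarized. The forecaster thought that entropic tightening would add to the barrier from the complex, and that bending the linear alkyne would add to it as well. It guessed one value for that barrier and one length for each forming bond.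

On to the calculation. The path has a single stage, and at its transition state the reacting atoms form a ring of five.

Take C6-C9 to begin with. The optimised structure has C6-C9 at 2.50 Å at the transition state. The forecast of 2.40 Å for C6-C9 turned out 0.10 Å too short, which counts as a hit.

Then the bond to the sulfur-bearing carbon. The same structure has C8-C2 at 2.60 Å. The forecast of 2.22 Å for C8-C2 turned out 0.38 Å too short. C8-C2 at the transition state, 2.60 Å, is longer than C6-C9, 2.50 Å. The guess that C8-C2 would be the shorter forming bond did not hold. For scale, the path closes with C6-C9 at 1.51 Å at the product end of the path and C8-C2 at 1.51 Å.

How far have the bonds come in electronic terms? By bond order is meant the Wiberg bond order in the IAO basis, by charge the IAO charge, at B3LYP-D3(BJ)/def2-SVP. The two new contacts carry a bond order of 0.19 for C6-C9 at the transition state and a bond order of 0.16 for C8-C2. The bonds inside the partners show a bond order of 1.35 for C6-N3, a bond order of 1.37 for N3-C8 and a bond order of 2.52 for C9-C2. C6-C9 has covered 17% of the way to its product bond order, and C8-C2 has covered 14% of the way to its product bond order. At the transition state, C6-C9 and C8-C2 are about equally far along, with a synchronicity of 0.91 at the transition state. On average the two forming bonds stand at 16% of their change in bond order at the transition state. As for the position of the saddle point along the path, the blind forecast that the transition state would be early holds: the saddle point is early.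

What about charge between the partners? Partner A has given up 0.15 e of charge at the transition state, and partner B has taken up 0.15 e of charge at the transition state.

Energies come next. Here the level is ωB97M-V/def2-TZVP//B3LYP-D3(BJ)/def2-SVP in the gas phase, energies are told in free energy (low modes after Grimme, 1 atm) and a barrier is measured from the complex of the two partners, save where something else is named. The cost of bending the partners comes first: the electronic distortion energy of partner B at B3LYP-D3(BJ)/def2-SVP in the gas phase, 5.9 kcal/mol, is larger than that of partner A, 3.4 kcal/mol. Against that cost stands an electronic interaction energy of -13.5 kcal/mol between the two distorted partners at the transition state at B3LYP-D3(BJ)/def2-SVP in the gas phase.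

Across the whole step the calculation gives a -75.7 kcal/mol reaction energy in free energy (low modes after Grimme, 1 atm) between the minima at the two ends of the path at ωB97M-V/def2-TZVP//B3LYP-D3(BJ)/def2-SVP in the gas phase.

How high is the climb? It comes out as a 5.3 kcal/mol barrier in free energy (low modes after Grimme, 1 atm) above the complex of the two partners at ωB97M-V/def2-TZVP//B3LYP-D3(BJ)/def2-SVP in the gas phase. The blind forecast of 10.0 kcal/mol for the barrier in free energy (low modes after Grimme, 1 atm) above the complex of the two partners at ωB97M-V/def2-TZVP//B3LYP-D3(BJ)/def2-SVP in the gas phase turned out 4.7 kcal/mol too high.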